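Start with what you can read off the drawing of the step, `N#CC[N:9]=[N+:5]=[N-:4].CC(C)O[CH:8]=[C:1](C)C>>CC(C)O[C@H:8]1[N:9](CC#N)[N:5]=[N:4][C:1]1(C)C`. What sits on the reacting atoms? On the azide side, N9 carries a cyanomethyl group, N4 is the terminal nitrogen, and N5 stands between them. On the alkene side, C8 carries one hydrogen and the oxygen of an isopropoxy group, and C1 carries two methyl groups.

As drawn, from left to right, this step is a 1,3-dipolar cycloaddition of an azide to an alkene.

Which bonds have to change? N9 must bond to C8 and N4 must bond to C1, so two bonds form. C8-C1 drops to a single bond, and so does N9-N5. The product holds a five-membered ring of C8, N9, N5, N4 and C1. At the saddle point, the reacting atoms form a ring of five atoms.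

The saddle point and the minima on both sides were optimised at B3LYP-D3(BJ)/def2-SVP. Every other level you meet in this case is a single point on those geometries. That leaves two questions open for you. How high is the barrier at each level? And how far apart do the numbers stand from one level to the next?

What follows is electronic energy at B3LYP-D3(BJ)/def2-SVP in the gas phase, with each barrier counted from the separated molecules, wherever nothing else is named. So how high is the barrier? The geometry's own level gives a barrier that comes to 7.7 kcal/mol above the separated molecules, in electronic energy at B3LYP-D3(BJ)/def2-SVP in the gas phase. Now take the single points, one level after another. The first of them yields a barrier that comes to 18.0 kcal/mol above the separated molecules, in electronic energy at M06-2X/def2-TZVP//B3LYP-D3(BJ)/def2-SVP in the gas phase. The second has a barrier that comes to 16.6 kcal/mol above the separated molecules, in electronic energy at ωB97X-D/def2-TZVP//B3LYP-D3(BJ)/def2-SVP in the gas phase.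

What about the product side of the step? The geometry's own level gives a -34.3 kcal/mol reaction energy between the separate, relaxed molecules of the two sides, in electronic energy at B3LYP-D3(BJ)/def2-SVP in the gas phase. The first single point yields a -34.4 kcal/mol reaction energy between the separate, relaxed molecules of the two sides, in electronic energy at M06-2X/def2-TZVP//B3LYP-D3(BJ)/def2-SVP in the gas phase. The second has a -34.8 kcal/mol reaction energy between the separate, relaxed molecules of the two sides, in electronic energy at ωB97X-D/def2-TZVP//B3LYP-D3(BJ)/def2-SVP in the gas phase.

Now return to the barriers and set each single point against the level of the geometry, in the same order as before. With B3LYP-D3(BJ)/def2-SVP as the reference, M06-2X/def2-TZVP//B3LYP-D3(BJ)/def2-SVP gives a barrier, counted from the separated molecules, that is 10.3 kcal/mol higher, in electronic energy in the gas phase. For the remaining single point, with B3LYP-D3(BJ)/def2-SVP as the reference, ωB97X-D/def2-TZVP//B3LYP-D3(BJ)/def2-SVP gives a barrier, counted from the separated molecules, that is 8.9 kcal/mol higher, in electronic energy in the gas phase.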